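Which bonds have to be made and broken between the labelled atoms of `C=C[C:4](C(=O)OC)=[N+:6]=[N-:8].FC(F)[C:9]#[CH:7]>>C=C[C@:4]1(C(=O)OC)[N:6]=[N:8][CH:7]=[C:9]1C(F)F`?

As drawn, from left to right, this step is a 1,3-dipolar cycloaddition of a diazo compound to an alkyne.

Two bonds form. C4-C9 joins the carbon of the diazo unit to the inner carbon of the alkyne, and N8-C7 joins the terminal nitrogen to the end carbon of the alkyne. C4-N6 drops to a single bond. C9-C7, a triple bond in the alkyne, is a double bond in the product.

What sits at the reacting atoms? In the diazo compound `C=C[C:4](=[N+:6]=[N-:8])C(=O)OC`, C4 bears a vinyl group and a methyl ester group beside N6, with a formal positive charge on N6 and a formal negative charge on N8. In the alkyne `[CH:7]#[C:9]C(F)F`, C9 bears the difluoromethyl group and C7 bears one hydrogen.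

What does the product look like? `C=C[C@:4]1(C(=O)OC)[N:6]=[N:8][CH:7]=[C:9]1C(F)F` is a five-membered ring of C4, N6, N8, C7 and C9, with no formal charge on N6 or N8. C4, bonded there to four different groups, is a stereocentre, drawn in one configuration.

The structures are the gas-phase ones throughout, and a solvent model is laid on them in single-point calculations; all barriers rest on electronic energies from B3LYP-D3(BJ)/def2-SVP; the zero of every barrier is the separated molecules.

For this step a barrier of 14.4 kcal/mol in a conductor-like polarizable continuum model of acetonitrile stands beside one of 13.9 kcal/mol in the SMD (solvation model based on density) continuum model of acetonitrile: a change of -0.5 kcal/mol.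

With 520 steps of this class counted, the shifts centre on a median of -0.8 kcal/mol, with eight of ten inside -1.3 kcal/mol to -0.2 kcal/mol; this step belongs to those counted and lies within that span.

When a further step of the class is taken up, to get the barrier in the SMD model of acetonitrile, take 0.8 kcal/mol off the one in the conductor-like model of acetonitrile; the margin that goes with the estimate is 0.6 kcal/mol (so far does the span reach from its median); such a margin leaves each model's own error aside; the margin of this class is larger than half of its median shift (0.6 kcal/mol against 0.8 kcal/mol): in eight of ten counted steps the barrier shifts the same way, by -1.3 kcal/mol at one end and -0.2 kcal/mol at the other.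

For the step at hand, 14.4 kcal/mol less 0.8 kcal/mol gives 13.6 kcal/mol, and the calculation in the SMD model of acetonitrile has 13.9 kcal/mol, and that leaves 0.3 kcal/mol, inside the margin; the barrier in the conductor-like model of acetonitrile, left as it is, lies 0.5 kcal/mol from the value computed in the SMD model of acetonitrile.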